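At the reactant end of the path, before any bond has started to change, the molecule is a pyridine with two substituents, one on each carbon flanking the ring nitrogen: `[N-]=[N+]=Nc1cccc(C(=O)C(F)(F)F)n1`. The step as drawn, with its reacting atoms labelled, is `O=C(c1ccc[c:9]([N:5]=[N+:8]=[N-:6])[n:4]1)C(F)(F)F>>O=C(c1ccc[c:9]2[n:5][n:8][n:6][n:4]12)C(F)(F)F`. The step drawn here, read from left to right, is an azide-tetrazole ring closure.

Reading the left-hand structure atom by atom, the ring nitrogen is N4, and its neighbour C9 carries the azide group. That group is an open chain of three nitrogens: N5 is bonded to C9, N8 stands in the middle, and N6 is the terminal atom. As drawn, N8 bears a formal positive charge and N6 a formal negative one. On the other side of N4, the ring carbon bears a trifluoroacetyl group, a ketone whose carbonyl carbon is joined to the ring and to a carbon with three fluorines. That group is the same on both sides of the arrow. The three remaining ring carbons each carry a hydrogen.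

The new bond is N4-N6: the terminal nitrogen of the azide closes onto the ring nitrogen. C9-N5, drawn as a single bond in the reactant, gains double-bond character, while N5-N8, drawn there as a double bond, loses double-bond character. N8-N6 stands in the open chain on the left and in the new ring on the right. No bond between labelled atoms breaks as drawn, no atom leaves and no hydrogen moves, so reactant and product are isomers.

The product is bicyclic: a five-membered ring of one carbon and four nitrogens is fused to the original six-membered ring, and it is drawn with no formal charges. N4, which had two neighbours, now has three: C9, N6 and the carbon bearing the trifluoroacetyl group. That group therefore stands directly next to the atom at which the new bond closes, and C9 belongs to both rings.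

The two drawings fix which bonds take part. A path followed from the saddle point down to both ends connects them.

A bond's progress is the share made of its change in Wiberg bond order from end to end of the path; the energies, electronic, in the gas phase, at B3LYP-D3(BJ)/def2-SVP, count from the minimum at the reactant end of the path. The barrier comes to 23.8 kcal/mol, the reaction energy to +8.5 kcal/mol. The saddle point in numbers: N4-N6 1.89 Å (bond order 0.53). The 382 steps of its class, computed alike, have a median of 36% for how far the forming bond has come at the saddle point, and eight of ten lie between 23% and 39%; here it is 44%: this step lies over the upper end of that span. These steps split at their median reaction energy, +0.9 kcal/mol: the half with the lower reaction energies has its saddle points at a median of 25%, the other half at 38%: in this class the bonds have come less far at the saddle points of the steps with the lower reaction energies; this step is of the half with the higher reaction energies. Three classes computed alike, in the order of their median reaction energies, each with that median and with the median of how far the bonds have come at its saddle points: a Curtius rearrangement, 165 steps: -47.7 kcal/mol, 35%; a 1,3-dipolar cycloaddition of a sulfine (a thiocarbonyl oxide) to an alkene, 299 steps: -30.6 kcal/mol, 37%; this step's class, 382 steps: +0.9 kcal/mol, 36%. Eight of ten or more of the steps of this step's class keep within 13 points of its median; allow for as much on a next step of the class; less far the lower that next step's reaction energy. At the more reliable ωB97M-V/def2-TZVP the median reaction energy for this step's class would be about -5 kcal/mol in place of +0.9 kcal/mol, so over half of the steps counted for it are downhill, not uphill. At ωB97M-V/def2-TZVP the median reaction energy for the Curtius rearrangement would be about -56 kcal/mol in place of -47.7 kcal/mol. At ωB97M-V/def2-TZVP the median reaction energy for the 1,3-dipolar cycloaddition of a sulfine to an alkene would be about -27 kcal/mol in place of -30.6 kcal/mol.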